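`C=C(c1ccc(C(F)(F)F)cc1)/[CH:5]=[CH:1]\[CH:2]=[CH:7]/[CH3:8]>>C=C(c1ccc(C(F)(F)F)cc1)[CH2:5]/[CH:1]=[CH:2]\[CH:7]=[CH2:8]`

`C=C(F)/[CH:5]=[CH:1]\[CH:2]=[CH:7]/[CH3:8]>>C=C(F)[CH2:5]/[CH:1]=[CH:2]\[CH:7]=[CH2:8]`

One class holds both reactions shown: taken from left to right as drawn, either one is a [1,5]-sigmatropic hydrogen shift.

The single change between the two structures is one group: the 4-(trifluoromethyl)phenyl member has a 4-(trifluoromethyl)phenyl ring where the fluoro member has a fluorine atom. On the left-hand side of each reaction stands an open chain of seven carbons with three double bonds: a methylene end, then the unlabelled carbon that bears the group, then C5, C1, C2 and C7, and at the other end C8, a methyl end that holds H8. On the right-hand side stands a chain of the same seven carbons, again with three double bonds, but C8 is now a methylene end and C5 is a saturated carbon with two hydrogens, the former H8 among them. H8-C5 forms and H8-C8 breaks. In the chain between C5 and C8, C1-C5 drops to a single bond, C2-C1 rises to a double bond, C7-C2 drops to a single bond and C8-C7 rises to a double bond.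

The changed group is attached to the unlabelled carbon next to C5, on both sides of each reaction. On the left-hand side that carbon is joined to the double-bonded C5; on the right-hand side it is joined to the saturated C5 that holds H8. In the fluoro member the fluorine atom itself is bonded to that carbon. In the 4-(trifluoromethyl)phenyl member a ring carbon is bonded to it, and the trifluoromethyl group stands at the opposite position of that ring.

Either member's reaction energy is a difference between the reactant and the product, each at its lowest located minimum: right-hand side less left-hand side; gas phase and electronic energy are common to the four reaction energies; lower means further towards the negative; at 1.0 kcal/mol or less apart, two reaction energies are too close to call; the four numbers rest on the structures optimised at B3LYP-D3(BJ)/def2-SVP. The 4-(trifluoromethyl)phenyl member's reaction energy at B3LYP-D3(BJ)/def2-SVP amounts to 4.6 kcal/mol, the fluoro member's to 6.4 kcal/mol; the difference comes to 1.8 kcal/mol, and the lower value belongs to the 4-(trifluoromethyl)phenyl member. The 4-(trifluoromethyl)phenyl member has a reaction energy of 2.5 kcal/mol at ωB97M-V/def2-TZVP, the fluoro member one of 2.4 kcal/mol; with a difference of 0.1 kcal/mol no lower member is named. The difference, the fluoro member's reaction energy less the 4-(trifluoromethyl)phenyl member's, is what a formal exchange would cost or give: the fluoro member's reaction forwards together with the 4-(trifluoromethyl)phenyl member's backwards. The shifts from B3LYP-D3(BJ)/def2-SVP to ωB97M-V/def2-TZVP are -2.1 kcal/mol (the 4-(trifluoromethyl)phenyl member) and -4.0 kcal/mol (the fluoro member); that takes the difference from +1.8 kcal/mol to -0.1 kcal/mol: a change of 1.9 kcal/mol. For 146 pairs from 105 reactions of the class, this change of level shifts a reaction energy by 1.9 kcal/mol and the difference within a pair by 0.7 kcal/mol, median sizes; in eight pairs out of ten the difference changes by at most 1.6 kcal/mol; for the 81 pairs that can be ranked at B3LYP-D3(BJ)/def2-SVP, the ranking at ωB97M-V/def2-TZVP is the same in 57, reversed in none and too close to call in 24; this pair is part of that count. For one more pair from the class, the difference at B3LYP-D3(BJ)/def2-SVP is kept as the estimate at ωB97M-V/def2-TZVP, with 1.6 kcal/mol either way covering eight cases out of ten; the lower member stays the lower in 57 of 81 pairs that can be ranked; one reaction energy alone shifts by 1.9 kcal/mol in the median, at least double the 0.7 kcal/mol of a difference; agreement between the two settings is counted; the accuracy of either level is a separate matter. Held against that rule, this pair's difference changes by 1.9 kcal/mol, outside the rule's 1.6 kcal/mol; and a ranking is possible at B3LYP-D3(BJ)/def2-SVP (the 4-(trifluoromethyl)phenyl member lower) but not at ωB97M-V/def2-TZVP.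

How often such an estimate holds was counted on some computed cases of the class; for further cases it may hold less often.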